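How much does the barrier of this step depend on the level of theory?

Let us take it slowly and start with the drawn structures. In `COC(=O)[C:2](C)=[N+:1]=[N-:9]`, C2 carries a methyl group and an ester group. It is doubly bonded to N1, and N1 is bonded in turn to N9. In `COC[C:5](C)=[S:4]`, C5 carries a methyl group and a methoxymethyl group, and it is doubly bonded to S4. The product is `COC[C@@:5]1(C)[N:9]=[N:1][C@:2](C)(C(=O)OC)[S:4]1`, a ring of five atoms: C2, N1, N9, C5 and S4.

Reading across the drawing, two bonds form, C2-S4 and N9-C5. C2-N1 drops to a single bond, and S4-C5 drops to a single bond. As drawn, from left to right, this step is a 1,3-dipolar cycloaddition of a diazo compound to a thiocarbonyl group.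

The saddle point and the minima on both sides were optimised at B3LYP-D3(BJ)/def2-SVP. At the saddle point the reacting atoms form a ring of five atoms, and the carbonyl group on C2 is s-trans. Every other level is a single point on those structures: the atoms stay where they are, and a new energy is worked out. Three questions are now open. How high is the barrier at the level of the optimisation? What does each other level give? How far does each of those values lie from the first?

Before any number, we need a convention. Energies are given in electronic energy at B3LYP-D3(BJ)/def2-SVP in the gas phase and a barrier is counted from the separated molecules, unless something else is named. For the first question, the calculation finds a 1.5 kcal/mol barrier above the separated molecules, in electronic energy at B3LYP-D3(BJ)/def2-SVP in the gas phase. The complex of the two partners offers a second starting point, and from there the path shows a 9.4 kcal/mol barrier above the complex of the two partners, in electronic energy at B3LYP-D3(BJ)/def2-SVP in the gas phase. Counted from the complex of the two partners the barrier in electronic energy at B3LYP-D3(BJ)/def2-SVP in the gas phase is 7.9 kcal/mol higher than counted from the separated molecules. The depth of the complex is no sharp number here: in a double-zeta basis close partners borrow each other's basis functions, and that lowers both the complex and the transition state by a few kcal/mol against the separated molecules.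

Now for the second question. Keep the structures, and take the basis sets one after another. The single point with the next basis set yields a 2.1 kcal/mol barrier above the separated molecules, in electronic energy at B3LYP-D3(BJ)/6-31G(d)//B3LYP-D3(BJ)/def2-SVP in the gas phase. The remaining single point yields a 5.5 kcal/mol barrier above the separated molecules, in electronic energy at B3LYP-D3(BJ)/def2-TZVP//B3LYP-D3(BJ)/def2-SVP in the gas phase.

What about the two ends of the step, taken as separate molecules? The level of the optimisation assigns a -25.3 kcal/mol reaction energy between the separate, relaxed molecules of the two sides, in electronic energy at B3LYP-D3(BJ)/def2-SVP in the gas phase. The single points assign, in the same sequence as before, a -26.2 kcal/mol reaction energy between the separate, relaxed molecules of the two sides, in electronic energy at B3LYP-D3(BJ)/6-31G(d)//B3LYP-D3(BJ)/def2-SVP in the gas phase, and then a -20.5 kcal/mol reaction energy between the separate, relaxed molecules of the two sides, in electronic energy at B3LYP-D3(BJ)/def2-TZVP//B3LYP-D3(BJ)/def2-SVP in the gas phase.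

That leaves the third question, and we return to the barrier, keeping the same sequence of basis sets. In electronic energy in the gas phase, the change from B3LYP-D3(BJ)/def2-SVP to B3LYP-D3(BJ)/6-31G(d)//B3LYP-D3(BJ)/def2-SVP moves the barrier, counted from the separated molecules, by 0.6 kcal/mol: the two values count as about the same. For the remaining single point, in electronic energy in the gas phase, the change from B3LYP-D3(BJ)/def2-SVP to B3LYP-D3(BJ)/def2-TZVP//B3LYP-D3(BJ)/def2-SVP raises the barrier, counted from the separated molecules, by 4.0 kcal/mol. Outside that comparison, for steps of this kind the more reliable ωB97M-V/def2-TZVP puts the reaction energy about 9 kcal/mol lower than B3LYP-D3(BJ)/def2-TZVP does, which would make it about -30 kcal/mol for this step.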